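`[CH:9]#[N+:4][CH2-:7].COC[C:2]#[N:6]>>COC[C:2]1=[N:6][CH2:7][N:4]=[CH:9]1`

`C[C:9]#[N+:4][CH2-:7].COC[C:2]#[N:6]>>COC[C:2]1=[N:6][CH2:7][N:4]=[C:9]1C`

Taken from left to right as drawn, the one reaction is a 1,3-dipolar cycloaddition of a nitrile ylide to a cyano group and so is the other.

Both members start from the same cyano compound, whose cyano carbon C2 carries a methoxymethyl chain and whose cyano nitrogen is N6. In both, the other molecule on the left-hand side is a nitrile ylide, a chain of C9, N4 and C7 with C7 as its methylene end, negatively charged beside the positive N4. The right-hand side of each reaction is one molecule with a five-membered ring. That ring runs C2, N6, C7, N4, C9 and back to C2. It holds two new bonds, C9-C2 and C7-N6. No bond is gone as drawn: C2-N6 is triple on the left and double on the right, and the triple bond of the ylide is double on the right. The changed group stands on C9, on both sides: a hydrogen in the hydrogen member, a methyl group in the methyl member. C9 is itself an atom whose bonds change.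

What is compared throughout is the reaction energy at B3LYP-D3(BJ)/def2-SVP in the gas phase; which member has the lower, that is the more negative, reaction energy is said only for differences above 1.0 kcal/mol; for both members the reaction energy is taken between the separate, relaxed molecules of the two sides, right-hand side less left-hand side; structures are not part of the comparison: reactants and products are those of B3LYP-D3(BJ)/def2-SVP, and so are the harmonic frequencies; free energy is meant at 298.15 K, with each molecule as an ideal gas at 1 atm; both reactions join two molecules into one; the entropy lost with the free motion of two molecules enters only the free energy, with a plus sign.

The reaction energies in electronic energy are -62.7 kcal/mol (the hydrogen member) and -64.9 kcal/mol (the methyl member); the difference comes to 2.2 kcal/mol, and the lower value belongs to the methyl member.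

Taken in free energy, the reaction energy is -44.3 kcal/mol in the hydrogen member's case and -46.2 kcal/mol in the methyl member's: a difference of 1.9 kcal/mol, and the methyl member lies lower.

The methyl member's reaction energy less the hydrogen member's equals the energy of an exchange on paper, in which the methyl member's reaction runs forwards and the hydrogen member's backwards.

From electronic energy to free energy, +18.4 kcal/mol is the shift of the hydrogen member's reaction energy and +18.7 kcal/mol that of the methyl member's; the difference between the two changes by 0.3 kcal/mol, from -2.2 kcal/mol to -1.9 kcal/mol.

For this class the count runs over 38 pairs, which draw on 30 reactions: a reaction energy shifts by 18.7 kcal/mol in the median, a difference by 0.7 kcal/mol (sizes only); eight in ten differences change by 1.4 kcal/mol at most; 27 pairs can be ranked in electronic energy, and in free energy the ranking is unchanged in 24, reversed in 1 and lost, as too close, in 2; this pair was itself counted.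

In the case of one more pair from this class, the difference in electronic energy is kept as the estimate in free energy, with 1.4 kcal/mol either way covering eight cases out of ten; of the 27 ranked pairs the ranking survives in 24; the 0.7 kcal/mol of a difference compares with 18.7 kcal/mol for a reaction energy on its own: at least double; the 1.4 kcal/mol reflects how the differences scatter, not how accurate the harmonic treatment is.

In this pair the difference changes by 0.3 kcal/mol, within the rule's 1.4 kcal/mol; the methyl member stays the lower member, in electronic energy and in free energy.

How often such an estimate holds was counted on some computed cases of the class; for further cases it may hold less often.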